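`C1COC([C:6]2=[CH:8][C@H:5]3O[C@@H:3]2[CH:7]=[CH:4]3)O1>>[CH:4]#[CH:7].C1COC([c:6]2[cH:3]o[cH:5][cH:8]2)O1`

`c1coc([C:6]2=[CH:8][C@H:5]3O[C@@H:3]2[CH:7]=[CH:4]3)c1>>[CH:4]#[CH:7].c1coc(-[c:6]2[cH:3]o[cH:5][cH:8]2)c1`

The two reactions shown share their class: either one, taken from left to right as drawn, is a retro-Diels-Alder loss of an alkyne from a 7-oxanorbornadiene to a furan.

The 1,3-dioxolan-2-yl member and the 2-furyl member share one bicyclic core on the left-hand side: bridgehead carbons C3 and C5 are joined by an oxygen bridge and by two carbon bridges, C6-C8 and C4-C7, each drawn with a double bond. Each right-hand side holds the same alkyne, made of C4 and C7, beside a furan whose ring consists of the bridging oxygen, C3, C6, C8 and C5. Gone on the right-hand side are C3-C7 and C5-C4, and no bond joins two atoms that were unconnected on the left. C4-C7 is triple on the right-hand side. In a drawing of the furan with localised double bonds, C3-C6 rises to a double bond, C8-C5 rises to a double bond, and C6-C8 drops to a single bond. The changed group stands on C6. In the 1,3-dioxolan-2-yl member it is a saturated five-membered ring with two oxygens, bonded through the carbon between them; in the 2-furyl member it is a furan ring, bonded through the carbon next to its oxygen. C6 lies next to C3, which loses C3-C7, and C8 lies between C6 and C5, which loses C5-C4. On the right-hand side the group stands on that same carbon, now a furan ring atom between C3 and C8.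

The four reaction energies are electronic energies, computed at B3LYP-D3(BJ)/def2-SVP; lower means more negative or less positive, and a lower member is named only where the two differ by more than 1.0 kcal/mol; either member's reaction energy is a difference between the separate, relaxed molecules of the two sides: right-hand side less left-hand side; in the solvent model no structure is relaxed again: reactants and products stand as optimised in the gas phase.

In the gas phase the 1,3-dioxolan-2-yl member shows a reaction energy of 14.6 kcal/mol, the 2-furyl member one of 16.0 kcal/mol: the 1,3-dioxolan-2-yl member is lower in reaction energy by 1.4 kcal/mol.

In a conductor-like polarizable continuum model of acetonitrile, 13.6 kcal/mol is computed as the reaction energy of the 1,3-dioxolan-2-yl member, 15.1 kcal/mol as that of the 2-furyl member; the 1,3-dioxolan-2-yl member's reaction energy is the lower of the two, by 1.5 kcal/mol.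

The difference, the 2-furyl member's reaction energy less the 1,3-dioxolan-2-yl member's, is itself a reaction energy: that of a formal exchange, the 2-furyl member's reaction run forwards and the 1,3-dioxolan-2-yl member's run backwards.

Putting the conductor-like model of acetonitrile in place of the gas phase shifts the 1,3-dioxolan-2-yl member's reaction energy by -1.0 kcal/mol and the 2-furyl member's by -0.9 kcal/mol; with its sign, the difference is +1.4 kcal/mol before and +1.5 kcal/mol after the change, 0.1 kcal/mol apart.

From 157 reactions of this class 202 pairs were formed and counted: the median shift of a reaction energy is 1.0 kcal/mol in size, the median change of a difference 0.4 kcal/mol; eight in ten differences change by 0.8 kcal/mol or less; a lower member is named in the gas phase in 108 pairs; in the conductor-like model of acetonitrile that member stays lower in 99, gives way in none, and the call is too close in 9; this pair is part of that count.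

If the pair is a new one of this class, the difference in the gas phase serves as the estimate in the conductor-like model of acetonitrile, to within 0.8 kcal/mol eight times out of ten; in 99 of the 108 ranked pairs the lower member stays the same; for a single reaction energy the median shift is 1.0 kcal/mol, two times the difference's 0.4 kcal/mol or more; agreement between the two settings is counted; the accuracy of the continuum model is a separate matter.

In this pair the difference changes by 0.1 kcal/mol, within the rule's 0.8 kcal/mol; in the gas phase as in the conductor-like model of acetonitrile, the lower reaction energy belongs to the 1,3-dioxolan-2-yl member.

How often such an estimate holds was counted on some computed cases of the class; for further cases it may hold less often.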